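`C[N:3]([CH2:5][CH:8]=[CH2:1])[C:9](c1ccccn1)=[CH2:4]`

C4-C1 has to form and N3-C5 has to break. I write the step out for the 2-pyridyl member: `C[N:3]([CH2:5][CH:8]=[CH2:1])[C:9](c1ccccn1)=[CH2:4]>>C/[N:3]=[C:9](\c1ccccn1)[CH2:4][CH2:1][CH:8]=[CH2:5]`. C9-N3 rises to a double bond and C4-C9 drops to a single bond. C5-C8 rises to a double bond and C8-C1 drops to a single bond. The reacting atoms C4, C9, N3, C5, C8 and C1 form a ring of six atoms at the transition state, a boat in both members.

Now the change. One member carries 2-pyridyl on C9, the other carries methoxymethyl. Everything else in the two reactants is identical. C9 holds three neighbours on both sides of the reaction. N3 loses a bond, C4 gains one, and both are bonded to C9. So the group sits on the atom between them, next to both ends of the ring's new and broken bonds.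

That leaves me three questions. What does the group do to the barrier? What happens to C4-C1 and to N3-C5 at the transition state? Where does each member end up?

I need energies now. What follows is electronic energy at ωB97M-V/def2-TZVP on geometries from B3LYP-D3(BJ)/def2-SVP in the gas phase wherever nothing else is named, with each barrier counted from the reactant at its lowest located minimum. From the 2-pyridyl member to the methoxymethyl member the barrier in electronic energy above the reactant at its lowest located minimum at ωB97M-V/def2-TZVP//B3LYP-D3(BJ)/def2-SVP in the gas phase goes up by 1.5 kcal/mol, from 42.2 kcal/mol to 43.7 kcal/mol.

On to the transition states. The group stands beside C4, and I take C4-C1 now, the new bond. C4-C1 at the transition state of the 2-pyridyl member, 2.08 Å, is shorter than that bond at the transition state of the methoxymethyl member, 2.14 Å.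

Then N3-C5, the bond that breaks, on the other side of C9. Bond orders are Wiberg bond orders in the IAO basis, at B3LYP-D3(BJ)/def2-SVP. The two members are about the same in the N3-C5 distance and the mean share of their change in bond order that the two forming and breaking bonds have made, all at the transition state.

How do the two bonds stand against each other in the 2-pyridyl member? N3-C5 and C4-C1 are about equally far along at the transition state of the 2-pyridyl member. How evenly do the bonds change in each member? The synchronicity at the transition state of the 2-pyridyl member, 1.00, is larger than that at the transition state of the methoxymethyl member, 0.94. Where on the path does the saddle point sit? The transition state is central in both members.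

Now the end of the step. The reaction energy in electronic energy between the separate, relaxed molecules of the two sides at ωB97M-V/def2-TZVP//B3LYP-D3(BJ)/def2-SVP in the gas phase for the 2-pyridyl member, -6.6 kcal/mol, and that for the methoxymethyl member, -7.0 kcal/mol, are about the same.

I finish with the barriers from the geometry calculation. The barrier in electronic energy above the reactant at its lowest located minimum at B3LYP-D3(BJ)/def2-SVP in the gas phase for the 2-pyridyl member, 36.9 kcal/mol, is lower than that for the methoxymethyl member, 38.9 kcal/mol.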